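What sits on the reacting atoms in `CC(C(C)C)=[C:7]=[O:4].C[C:9](F)=[C:1]=O>>C/C(C(C)C)=[C:7]1/[O:4][C:1](=O)[C@:9]1(C)F`? C7 is the central carbon of the first ketene: it carries O4 and is double-bonded to a carbon that bears a methyl group and an isopropyl group. C1 is the central carbon of the second ketene, and its neighbour C9 bears a fluorine and a methyl group. In the product C9-C7 and C1-O4 are new bonds. C7-O4 drops to a single bond, and C9-C1 drops to a single bond. The drawn product has a ring of four atoms: C7, O4, C1 and C9.

The step drawn here, read from left to right, is a [2+2] cycloaddition of two ketenes to a 4-alkylidene beta-lactone (the diketene type).

A sceptic asks two things of this step. How high is its barrier? And what does the phrase "the barrier" name, given that one saddle point can be quoted in several ways? Any figure needs its terms stated. Unless something else is named, an energy here is an electronic energy at ωB97M-V/def2-TZVP on geometries from B3LYP-D3(BJ)/def2-SVP in the gas phase, and a barrier is counted from the separated molecules. On those terms this step has a barrier in electronic energy above the separated molecules at ωB97M-V/def2-TZVP//B3LYP-D3(BJ)/def2-SVP in the gas phase that comes to 16.9 kcal/mol.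

Is that figure the end of the matter? The next thing to ask about is the zero-point term. Once it is counted, the step has a barrier in electronic energy with zero-point energy above the separated molecules at ωB97M-V/def2-TZVP//B3LYP-D3(BJ)/def2-SVP in the gas phase that comes to 17.7 kcal/mol.

What about heat? The enthalpy of activation is the heat taken up at constant pressure in carrying the reactants to the transition state. For this step the calculation arrives at a barrier in enthalpy above the separated molecules at ωB97M-V/def2-TZVP//B3LYP-D3(BJ)/def2-SVP in the gas phase that comes to 17.3 kcal/mol.

Free energy comes next, and here two further choices have to be named: the treatment of the low modes and the standard state. The harmonic treatment gives a barrier in free energy (harmonic, 1 atm) above the separated molecules at ωB97M-V/def2-TZVP//B3LYP-D3(BJ)/def2-SVP in the gas phase that comes to 30.4 kcal/mol. What does the treatment of the low modes do? The computed figure is now a barrier in free energy (low modes after Grimme, 1 atm) above the separated molecules at ωB97M-V/def2-TZVP//B3LYP-D3(BJ)/def2-SVP in the gas phase that comes to 31.3 kcal/mol.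

And the standard state? The harmonic route then ends at a barrier in free energy (harmonic, 1 M) above the separated molecules at ωB97M-V/def2-TZVP//B3LYP-D3(BJ)/def2-SVP in the gas phase that comes to 28.6 kcal/mol. With the low modes treated as before, the step has a barrier in free energy (low modes after Grimme, 1 M) above the separated molecules at ωB97M-V/def2-TZVP//B3LYP-D3(BJ)/def2-SVP in the gas phase that comes to 29.4 kcal/mol.

Each of these counts starts from the separated molecules. What happens if the count starts from the two ketenes as a complex? The same saddle point then has a barrier in electronic energy above the complex of the two partners at ωB97M-V/def2-TZVP//B3LYP-D3(BJ)/def2-SVP in the gas phase that comes to 20.0 kcal/mol. Taken in free energy, it has a barrier in free energy (harmonic, 1 M) above the complex of the two partners at ωB97M-V/def2-TZVP//B3LYP-D3(BJ)/def2-SVP in the gas phase that comes to 23.4 kcal/mol.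

How far apart do the two zeros lie? Counted from the complex of the two partners the barrier in electronic energy at B3LYP-D3(BJ)/def2-SVP in the gas phase is 5.3 kcal/mol higher than counted from the separated molecules. One caution: in a basis of this size each partner borrows the other's basis functions once the two are close, which lowers the complex and the transition state by a few kcal/mol against the separated molecules (basis-set superposition).

What remains to ask is where the step leads. The step has a -38.3 kcal/mol reaction energy in electronic energy between the minima at the two ends of the path at B3LYP-D3(BJ)/def2-SVP in the gas phase. It also has a -42.0 kcal/mol reaction energy in electronic energy between the minima at the two ends of the path at ωB97M-V/def2-TZVP//B3LYP-D3(BJ)/def2-SVP in the gas phase.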